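A: Start with the drawing. The step is `CC[CH:8](CC)[CH2:1][S@:4](C)=[O:3]>>CC[C:8](CC)=[CH2:1].C[S:4][OH:3]`. C8 carries two ethyl groups, the hydrogen H8 and the methylene carbon C1. C1 is bonded to the sulfur S4, and S4 bears a methyl group and the oxygen O3.

B: Which bonds have to change?

A: H8-C8 breaks, C1-S4 breaks and H8-O3 forms, while C8-C1 rises to a double bond and S4-O3 drops to a single bond. The two ethyl groups stay on C8, and C1 keeps its two hydrogens. One product is the alkene `[CH2:1]=[C:8](CC)CC`. The other is `C[S:4][OH:3]`, which holds S4, its methyl group, O3 and H8.

B: So H8 passes from C8 to O3, and the sulfur parts from C1. What class is that?

A: The step drawn here, read from left to right, is a sulfoxide syn elimination.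

B: Where do the geometries come from?

A: The saddle point and the minima on both sides were optimised at B3LYP-D3(BJ)/def2-SVP, and every other level is a single point on those geometries.

B: Then two questions are open. How high is the barrier at each level, and how far does its value differ from the value at the geometry's own level?

A: What follows is electronic energy at B3LYP-D3(BJ)/def2-SVP in the gas phase, with each barrier counted from the reactant at its lowest located minimum, wherever nothing else is named. For this sulfoxide, the calculation finds a barrier that comes to 23.9 kcal/mol in electronic energy above the reactant at its lowest located minimum at B3LYP-D3(BJ)/def2-SVP in the gas phase.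

B: And the single points, one after another?

A: The first of them carries a barrier that comes to 23.5 kcal/mol in electronic energy above the reactant at its lowest located minimum at B3LYP/def2-SVP//B3LYP-D3(BJ)/def2-SVP in the gas phase. Next comes a barrier that comes to 31.3 kcal/mol in electronic energy above the reactant at its lowest located minimum at M06-2X/6-31G(d)//B3LYP-D3(BJ)/def2-SVP in the gas phase. The remaining one stands at a barrier that comes to 36.4 kcal/mol in electronic energy above the reactant at its lowest located minimum at ωB97M-V/def2-TZVP//B3LYP-D3(BJ)/def2-SVP in the gas phase.

B: Now the two sides as separate molecules. What does the step cost from end to end?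

A: In the same order of levels, the step starts with a reaction energy that comes to 9.4 kcal/mol in electronic energy between the separate, relaxed molecules of the two sides at B3LYP-D3(BJ)/def2-SVP in the gas phase. The first single point has a reaction energy that comes to 1.9 kcal/mol in electronic energy between the separate, relaxed molecules of the two sides at B3LYP/def2-SVP//B3LYP-D3(BJ)/def2-SVP in the gas phase. After that stands a reaction energy that comes to 11.5 kcal/mol in electronic energy between the separate, relaxed molecules of the two sides at M06-2X/6-31G(d)//B3LYP-D3(BJ)/def2-SVP in the gas phase. The remaining entry is a reaction energy that comes to 15.9 kcal/mol in electronic energy between the separate, relaxed molecules of the two sides at ωB97M-V/def2-TZVP//B3LYP-D3(BJ)/def2-SVP in the gas phase.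

B: Back to the barrier. What separates the first single point from the geometry's own level?

A: From B3LYP-D3(BJ)/def2-SVP to B3LYP/def2-SVP//B3LYP-D3(BJ)/def2-SVP the barrier, counted from the reactant at its lowest located minimum, moves by 0.4 kcal/mol: the two values count as about the same; both barriers are in electronic energy in the gas phase.

B: And the second?

A: From B3LYP-D3(BJ)/def2-SVP to M06-2X/6-31G(d)//B3LYP-D3(BJ)/def2-SVP the barrier, counted from the reactant at its lowest located minimum, rises by 7.4 kcal/mol; both barriers are in electronic energy in the gas phase.

B: And the third?

A: From B3LYP-D3(BJ)/def2-SVP to ωB97M-V/def2-TZVP//B3LYP-D3(BJ)/def2-SVP the barrier, counted from the reactant at its lowest located minimum, rises by 12.5 kcal/mol; both barriers are in electronic energy in the gas phase.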